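Bonds to make and break, as drawn: `CC[C:5]([CH+]/[CH:9]=[CH:3]/F)=[CH2:6]>>CC[C+:5]1C=[CH:9][C@H:3](F)[CH2:6]1`. As drawn, from left to right, this step is a 4 pi electrocyclic ring closure of a pentadienyl cation. C6-C3 has to form, and it is the one new bond; no bond breaks outright. C6-C5 drops to a single bond, and C9-C3 drops to a single bond.

Now the reactant, atom by atom, for later me. It is an open chain of five carbons, running C6, C5, an unlabelled carbon, C9, C3. C6 is a methylene end, double-bonded to C5. C5 carries the ethyl group, the one substituent on the inside of the chain. The unlabelled carbon in the middle bears one hydrogen and, as drawn, the formal positive charge. C9 bears one hydrogen and is double-bonded to C3. C3 is the other end of the chain, with one hydrogen and the fluorine. Across that double bond, the fluorine and the cationic carbon are drawn trans. The two ends that have to meet differ: C6 has two hydrogens, and C3 has a hydrogen and a fluorine.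

What is new in the product: a five-membered carbon ring, closed by C6-C3. C3 is now a stereocentre, drawn as one configuration, and keeps its hydrogen and fluorine. The formal positive charge now stands on C5, next to the ethyl group, and the ring's one double bond joins C9 to the unlabelled carbon.

Gas phase, electronic energies, barriers from the reactant at its lowest located minimum; the geometries come from B3LYP-D3(BJ)/def2-SVP. This step's barrier reads 12.2 kcal/mol at B3LYP-D3(BJ)/def2-SVP and 12.0 kcal/mol at B3LYP-D3(BJ)/def2-TZVP, a move by -0.2 kcal/mol. In its class, 188 steps computed alike, the same change comes to 0.0 kcal/mol in the median and to between -0.8 kcal/mol and +0.4 kcal/mol in eight of ten: this step lies inside that span. The class's median move, 0.0 kcal/mol, is small: what counts on a next step of this class computed alike is the allowance: the barrier at B3LYP-D3(BJ)/def2-SVP with the median added came within 0.8 kcal/mol of the barrier at B3LYP-D3(BJ)/def2-TZVP in eight of ten or more of these steps. For this step the sum is 12.2 kcal/mol and the barrier at B3LYP-D3(BJ)/def2-TZVP 12.0 kcal/mol: 0.2 kcal/mol apart, within the allowance; taken as it is, the barrier at B3LYP-D3(BJ)/def2-SVP misses that at B3LYP-D3(BJ)/def2-TZVP by 0.2 kcal/mol; this step is itself among the 188 steps counted.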